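The groups at the reacting atoms can be read straight from the drawing, `C[O:3][C@@:1](C)(O)/[C:7](N)=[N:5]/O>>C[O:3][C@@:7]1(N)[N:5](O)[C@:1]1(C)O`. Sorted by what happens to the bonds, this step stands with steps that start from one molecule, from a public data set, recomputed alike, in which likewise a carbon-nitrogen bond forms, a carbon-oxygen bond forms, a carbon-oxygen bond breaks and a carbon-nitrogen double bond becomes a single bond. For the class it counts which bonds change and which of them share an atom, nothing else in the molecule; no member has more than 9 non-hydrogen atoms. In the reactant, C1 is a carbon with four different groups on it: a methyl group, a hydroxyl group, the methoxy group attached through O3, and C7. With a hydroxyl group and a methoxy group on one carbon, C1 is a hemiketal centre. Next door, C7 has an amino group and a double bond to N5, and N5 carries a hydroxyl group of its own, which makes this end of the molecule an amidoxime. The reactant is an open chain with no ring. In the step, C1-O3 breaks, and the methoxy group is attached to C7 through the new bond C7-O3. N5 takes the place that O3 held on C1: C1-N5 forms, and C7-N5 drops to a single bond. New in the product is a three-membered ring of C1, C7 and N5, an aziridine. C7 now bears the methoxy and amino groups and is a new stereocentre, C1 bears the methyl and hydroxyl groups, and N5 bears its hydroxyl group and both ring carbons. Counted from the minimum at the reactant end of the path: electronic energies, gas phase, geometries from B3LYP-D3(BJ)/def2-SVP throughout. At M06-2X/def2-TZVP this step's barrier is 62.9 kcal/mol, at ωB97M-V/def2-TZVP 59.2 kcal/mol: a move by -3.7 kcal/mol. Eight of ten of the 74 steps of its class computed alike show a move between -3.7 kcal/mol and -1.8 kcal/mol, with a median of -2.6 kcal/mol: this step lies at the lower edge of that span. For a next step computed alike expect the barrier at ωB97M-V/def2-TZVP within 1.1 kcal/mol of its barrier at M06-2X/def2-TZVP plus the class's median: the sum lay that near in eight of ten or more of the steps counted. Left as it stands, this step's 62.9 kcal/mol at M06-2X/def2-TZVP lies 3.7 kcal/mol from its barrier at ωB97M-V/def2-TZVP; adding the median gives 60.3 kcal/mol and leaves 1.1 kcal/mol: within the allowance. This step is itself among the 74 steps counted.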